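`C[C:3]([CH:4]=[CH2:6])=[CH2:1].Brc1ccc(C[CH:7]=[O:9])cc1`

Both reactions use the same aldehyde, `[O:9]=[CH:7]Cc1ccc(Br)cc1`. In both, its atoms C7 and O9 add across the ends C6 and C1 of a diene. C6-C7 forms and C1-O9 forms in the same step, and the reacting atoms make a ring of six atoms at an exo transition state.

What differs? With a methyl group on C3 the reaction is `C[C:3]([CH:4]=[CH2:6])=[CH2:1].Brc1ccc(C[CH:7]=[O:9])cc1>>C[C:3]1=[CH:4][CH2:6][C@H:7](Cc2ccc(Br)cc2)[O:9][CH2:1]1`. With a formyl group on C3 it is `O=C[C:3]([CH:4]=[CH2:6])=[CH2:1].Brc1ccc(C[CH:7]=[O:9])cc1>>O=C[C:3]1=[CH:4][CH2:6][C@@H:7](Cc2ccc(Br)cc2)[O:9][CH2:1]1`.

Where does this group sit relative to the reacting atoms? Neither new bond ends on C3. C3 is joined directly to C1, the atom that takes up O9. In the drawn structures C3-C1 drops to a single bond, as do C4-C6 and C7-O9, and C4-C3 rises to a double bond.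

How high is the barrier with each group? For all energies here, the level is ωB97M-V/def2-TZVP//B3LYP-D3(BJ)/def2-SVP in the gas phase, the energies are given in electronic energy and a barrier is counted from the separated molecules, unless something else is named. In the calculation, going from the methyl member to the formyl member lowers the barrier in electronic energy above the separated molecules at ωB97M-V/def2-TZVP//B3LYP-D3(BJ)/def2-SVP in the gas phase by 5.3 kcal/mol, from 25.8 kcal/mol to 20.5 kcal/mol.

How far have the new bonds come at each transition state? By bond order is meant the Wiberg bond order in the IAO basis, at B3LYP-D3(BJ)/def2-SVP. The varied group stands next to C1. The bond to ask about is C1-O9, and then C6-C7. The calculation finds that the two members are about the same in the mean share of their change in bond order that the two forming bonds have made, the share of its change in bond order that C6-C7 has made and the share of its change in bond order that C1-O9 has made, all at the transition state.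

How evenly do the two bonds change? Computed for both members, the synchronicity at the transition state of the formyl member, 0.97, is larger than that at the transition state of the methyl member, 0.86. Within the formyl member, C6-C7 and C1-O9 are about equally far along at the transition state of the formyl member.

Where on the path does the saddle point stand? For this pair, the transition state is central in both members.

Where does the step end? Each product carries a ring of six atoms, with the varied group still on C3. As computed, the reaction energy in electronic energy between the separate, relaxed molecules of the two sides at ωB97M-V/def2-TZVP//B3LYP-D3(BJ)/def2-SVP in the gas phase for the methyl member, -29.4 kcal/mol, is higher than that for the formyl member, -32.9 kcal/mol.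

And the barriers at the level used for the geometries? There, the barrier in electronic energy above the separated molecules at B3LYP-D3(BJ)/def2-SVP in the gas phase for the formyl member, 14.8 kcal/mol, is lower than that for the methyl member, 19.4 kcal/mol.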